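Two carbon-carbon bonds have to break and none has to form, yet the drawn skeleton offers two such pairs. In `O=[N+]([O-])c1ccc([C:4]2=[CH:2][C@@H:8]3O[C@H:5]2[CH:7]=[CH:6]3)cc1` an oxygen bridges C8 and C5, C4 carries the nitrophenyl group and is double-bonded to C2, and C7 is double-bonded to C6. The oxygen bridge stays in place on both routes. What has to be settled is which pair of carbon-carbon bonds goes.

Path 2 breaks C8-C2 and C5-C4. C4-C2 then rises to a triple bond, C8-C6 and C7-C5 rise to double bonds, and C6-C7 drops to a single bond. As a reaction, path 2 is `O=[N+]([O-])c1ccc([C:4]2=[CH:2][C@@H:8]3O[C@H:5]2[CH:7]=[CH:6]3)cc1>>O=[N+]([O-])c1ccc([C:4]#[CH:2])cc1.o1[cH:8][cH:6][cH:7][cH:5]1`.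

Path 1 breaks C8-C6 and C5-C7. C7-C6 then rises to a triple bond, C8-C2 and C4-C5 rise to double bonds, and C2-C4 drops to a single bond. As a reaction, path 1 is `O=[N+]([O-])c1ccc([C:4]2=[CH:2][C@H:8]3O[C@@H:5]2[CH:7]=[CH:6]3)cc1>>O=[N+]([O-])c1ccc(-[c:4]2[cH:2][cH:8]o[cH:5]2)cc1.[CH:6]#[CH:7]`. The reactants drawn for the two paths are mirror images, but either enantiomer can take either path.

Both routes end in a furan ring and leave a carbon-carbon triple bond in the partner. The drawings settle nothing else. Two things have to be known: how each transition state is built, and what barrier each path has. And is any gap between the paths large enough to name one of them?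

Take path 2 and ask for the distances of its breaking bonds. The optimised saddle point has 1.86 Å for C8-C2 and 2.51 Å for C5-C4 at the transition state of path 2. A distance is one measure, and bond order is the other. Bond orders are Wiberg bond orders in the IAO basis, at B3LYP-D3(BJ)/def2-SVP. How far has each bond gone in path 2? In the calculation, C8-C2 has made 42% of its change in bond order at the transition state of path 2, and C5-C4 has made 75% of its change in bond order.

Now path 1, asked the same two things. Its saddle point has 2.24 Å for C8-C6 and 2.08 Å for C5-C7 at the transition state of path 1. On bond order, C8-C6 has made 64% of its change in bond order, and C5-C7 has made 56% of its change in bond order.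

With both structures in hand, the question of height can be put: what barrier does each path have? What follows is electronic energy at ωB97M-V/def2-TZVP on geometries from B3LYP-D3(BJ)/def2-SVP in the gas phase wherever nothing else is named, with each barrier counted from the reactant at its lowest located minimum. Setting the two paths side by side, the barrier in electronic energy above the reactant at its lowest located minimum at ωB97M-V/def2-TZVP//B3LYP-D3(BJ)/def2-SVP in the gas phase on path 1, 41.5 kcal/mol, and that on path 2, 42.0 kcal/mol, are about the same. Is that gap enough to separate them? The barrier in electronic energy above the reactant at its lowest located minimum at ωB97M-V/def2-TZVP//B3LYP-D3(BJ)/def2-SVP in the gas phase of path 2 and that of path 1 lie 0.5 kcal/mol apart, which counts as about the same. On the verdict, path 1 and path 2 lie too close to name a winner.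

What, then, sets the two transition states apart? Take their position along the path: the transition state is central in both paths. Within path 2, which breaking bond has gone further? C5-C4 is further along than C8-C2 at the transition state of path 2. And how do the two distances compare within path 1? C8-C6 at the transition state of path 1, 2.24 Å, is longer than C5-C7, 2.08 Å.

What of the other end of each step, the separated products? The reaction energy in electronic energy between the separate, relaxed molecules of the two sides at ωB97M-V/def2-TZVP//B3LYP-D3(BJ)/def2-SVP in the gas phase on path 1, 16.2 kcal/mol, is higher than that on path 2, 14.8 kcal/mol. A last question: what do the two barriers come to on the method behind the geometries? The barrier in electronic energy above the reactant at its lowest located minimum at B3LYP-D3(BJ)/def2-SVP in the gas phase on path 2, 33.7 kcal/mol, is lower than that on path 1, 36.7 kcal/mol.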